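What actually changes between the two sides of this step, and at which atoms?

Start with the drawing, `CCO[C:7](=[O:1])[CH2:5][Si:9](C)(C)C>>CCO[C:7]([O:1][Si:9](C)(C)C)=[CH2:5]`, and with the groups on its reacting atoms. As drawn, from left to right, this step is a 1,3-shift of a silyl group from carbon to oxygen. On the left stands `CCO[C:7](=[O:1])[CH2:5][Si:9](C)(C)C`, an ethyl ester. C7 is its carbonyl carbon, double-bonded to O1 and single-bonded to the ethoxy oxygen and to C5. C5 is a methylene carbon with two hydrogens, and its remaining bond goes to Si9. Si9 is the silicon of a trimethylsilyl group: its partners are three methyl groups and C5. On the right stands `[CH2:5]=[C:7](OCC)[O:1][Si:9](C)(C)C`, an alkene with a methylene end. C5 is that end, with its two hydrogens, and C7 is the other alkene carbon, which bears two oxygens, the ethoxy oxygen and O1. O1 carries the trimethylsilyl group through Si9, and the product has no carbonyl group. The new bond is Si9-O1, and Si9-C5 is lost. C5-C7 rises to a double bond, and C7-O1 drops to a single bond.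

A reaction energy is the difference between the reactant and the product, each at its lowest located minimum; electronic energies in the gas phase are used throughout; one set of geometries, optimised at B3LYP-D3(BJ)/def2-SVP, serves both levels. This step's reaction energy is 4.8 kcal/mol at B3LYP-D3(BJ)/def2-SVP and 2.8 kcal/mol at B3LYP-D3(BJ)/def2-TZVP: the reaction energy shifts by -2.0 kcal/mol. In this class, with 203 steps counted, the same change of level shifts the reaction energy by -2.5 kcal/mol in the median, by -3.3 kcal/mol to -1.8 kcal/mol in eight of ten; among those counted, this step lies inside that span. As to a further step of the class, take 2.5 kcal/mol off the value at B3LYP-D3(BJ)/def2-SVP, and the result estimates that step's reaction energy at B3LYP-D3(BJ)/def2-TZVP, allowing 0.8 kcal/mol, as far as that span reaches from the median; the margin is on the shift between the two levels alone, not on how accurate either level is. Applied to this step, the rule turns 4.8 kcal/mol into 2.3 kcal/mol (less 2.5 kcal/mol); the value computed at B3LYP-D3(BJ)/def2-TZVP is 2.8 kcal/mol; the two values lie 0.5 kcal/mol apart, inside the margin.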